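Which bonds have to be made and broken to turn this open chain into a ring: `Cl/[CH:3]=[CH:2]\[CH:4]=[CH:1]/[CH:6]=[CH2:5]>>Cl[C@@H:3]1[CH2:5][CH:6]=[CH:1][CH:4]=[CH:2]1`?

The bond to be made is C5-C3, and the other five bonds in play stay in place and change their order. The step drawn here, read from left to right, is a 6 pi electrocyclic ring closure.

Let us walk along the reactant. It is an open chain of six carbons, running C3, C2, C4, C1, C6, C5, in which three carbon-carbon double bonds alternate with two single bonds. The double bonds lie between C3 and C2, between C4 and C1, and between C6 and C5. At one end of the chain stands C3, which bears a chlorine and one hydrogen. At the other end stands C5, a methylene end with two hydrogens. The four inner carbons each carry one hydrogen. The middle double bond is drawn cis, with C2 and C6 on one side of it, and the chlorine and C4 are drawn cis across the double bond between C3 and C2.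

Closing C5-C3 joins the two ends of the chain, so a ring forms. C2-C3 drops to a single bond, C5-C6 drops to a single bond, and C1-C4 drops to a single bond. C6-C1 rises to a double bond, and C4-C2 rises to a double bond.

What is new in the product, `Cl[C@H:3]1[CH:2]=[CH:4][CH:1]=[CH:6][CH2:5]1`, is a ring of six carbons closed by C5-C3. C3 is now a saturated ring carbon bearing the chlorine, one hydrogen, C2 and C5, and it is drawn as a stereocentre with one configuration. C5 is now a ring methylene.

On geometries from B3LYP-D3(BJ)/def2-SVP throughout: electronic energies in the gas phase, with barriers from the reactant at its lowest located minimum. At B3LYP/def2-SVP this step's barrier is 37.8 kcal/mol, at B3LYP-D3(BJ)/def2-SVP 34.8 kcal/mol: a move by -3.0 kcal/mol. Of its class 171 steps are computed alike: for them that move has a median of -1.5 kcal/mol, and eight of ten lie between -3.3 kcal/mol and -1.0 kcal/mol: this step lies inside that span. For a next step of this class computed alike: add the class's median to the barrier at B3LYP/def2-SVP and allow for 1.8 kcal/mol: so near the sum came to the barrier at B3LYP-D3(BJ)/def2-SVP in eight of ten or more of these steps. Held against this step: the sum, 36.3 kcal/mol, lies 1.5 kcal/mol from the barrier at B3LYP-D3(BJ)/def2-SVP, 34.8 kcal/mol: inside the allowance.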